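`C=[CH:6][C:4](=O)[O:5][CH:7]=O`

Three bonds carry this step: C7-C6 forms, while C4-C6 breaks and C7-O5 breaks. The starting molecule, `C=[CH:6][C:4](=O)[O:5][CH:7]=O`, is a mixed anhydride as drawn: the carbonyl carbon C4 bears the vinyl carbon C6 on one side and the bridging oxygen O5 on the other, and O5 in turn holds the formyl carbon C7. The products are `O=[C:4]=[O:5]` and `C=[CH:6][CH:7]=O`. Reading the two sides against each other, the unit made of C4, its carbonyl oxygen and O5 leaves as a whole, and the formyl group takes its place on C6. In the drawn structures C4-O5 rises to a double bond, which completes the triatomic product.

The four labelled atoms are linked in a chain in the reactant, C6 to C4 to O5 to C7, and the new bond joins the two ends of that chain. At the saddle point the reacting atoms form a ring of four atoms. The stationary points, meaning the saddle point and the minima on both sides of it, were optimised at B3LYP-D3(BJ)/def2-SVP in the gas phase; every other level discussed below is a single point on those structures.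

Two questions are then open for a review of this case. How high is the barrier of such an extrusion? And how much does the answer depend on the level that is named beside it? The convention comes before any value: unless something else is named, an energy here is an electronic energy at B3LYP-D3(BJ)/def2-SVP in the gas phase, and a barrier is counted from the minimum at the reactant end of the path.

The shifts are taken in turn, starting with the level that shares the basis set of the optimisation. In the calculation, going from B3LYP-D3(BJ)/def2-SVP to B3LYP/def2-SVP//B3LYP-D3(BJ)/def2-SVP, in electronic energy in the gas phase, moves the barrier, counted from the minimum at the reactant end of the path, by 0.8 kcal/mol, which counts as about the same. For the next level the finding is that going from B3LYP-D3(BJ)/def2-SVP to M06-2X/def2-TZVP//B3LYP-D3(BJ)/def2-SVP, in electronic energy in the gas phase, raises the barrier, counted from the minimum at the reactant end of the path, by 5.5 kcal/mol. For the remaining one, going from B3LYP-D3(BJ)/def2-SVP to ωB97M-V/def2-TZVP//B3LYP-D3(BJ)/def2-SVP, in electronic energy in the gas phase, raises the barrier, counted from the minimum at the reactant end of the path, by 3.6 kcal/mol. What is shown by these three statements concerns this one saddle point and these levels only; which of the values stands closest to the true barrier is left open here.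

With the shifts stated, the barriers themselves can be set out in the same order of levels: the barrier in electronic energy above the minimum at the reactant end of the path in the gas phase, always with the saddle point and the minima on both sides as optimised at B3LYP-D3(BJ)/def2-SVP, comes to 59.2 kcal/mol at B3LYP-D3(BJ)/def2-SVP, 60.0 kcal/mol at B3LYP/def2-SVP, 64.7 kcal/mol at M06-2X/def2-TZVP and 62.8 kcal/mol at ωB97M-V/def2-TZVP.

The reaction energies are a separate matter, counted between the two end minima. The optimisation level gives a -8.8 kcal/mol reaction energy in electronic energy between the minima at the two ends of the path at B3LYP-D3(BJ)/def2-SVP in the gas phase. The single points yield a -9.1 kcal/mol reaction energy in electronic energy between the minima at the two ends of the path at B3LYP/def2-SVP//B3LYP-D3(BJ)/def2-SVP in the gas phase. Then comes a -9.0 kcal/mol reaction energy in electronic energy between the minima at the two ends of the path at M06-2X/def2-TZVP//B3LYP-D3(BJ)/def2-SVP in the gas phase. The series closes with a -10.2 kcal/mol reaction energy in electronic energy between the minima at the two ends of the path at ωB97M-V/def2-TZVP//B3LYP-D3(BJ)/def2-SVP in the gas phase.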